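The bonds to make and to unmake, named by their labels, all stand in this reaction: `[CH:6]#[N+:4][S-:3].C[C:9](C)=[CH:2]c1cccc(Cl)c1>>C[C:9]1(C)[S:3][N:4]=[CH:6][C@H:2]1c1cccc(Cl)c1`. Two bonds form, C6-C2 and S3-C9. No bond breaks outright: C6-N4 drops to a double bond from the triple bond drawn, and C2-C9 drops to a single bond.

What are the partners? The one on the left is a nitrile sulfide, a chain of three atoms running from C6, which bears one hydrogen, through N4 to S3. As drawn, N4 carries a formal plus charge and S3 a formal minus charge.

And the other partner? It is an alkene, with C2 double-bonded to C9. C9 bears two methyl groups and no hydrogen, and C2 bears one hydrogen and a meta-chlorophenyl group. The two alkene carbons differ, then, and you have to ask which end of the chain meets which end of the alkene. The drawn product tells you. C6, the carbon end of the chain, is joined to C2, the carbon with the aryl ring. S3, the sulfur end, is joined to C9, the carbon with the two methyl groups.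

What does the product look like? Walk round it: C9, S3, N4, C6, C2 and back to C9. That is a five-membered ring, with three atoms from the chain and two from the alkene. N4 keeps S3 as a neighbour and now has its double bond to C6. C9 now has four bonds to heavy atoms: two methyl carbons, C2 and S3. C2 keeps its hydrogen and its aryl ring, and it is drawn as a stereocentre with one configuration. The formal charges of the left side have no counterpart in the product as drawn, which carries none.

How high is the pass that leads from the two partners to this ring?

No structure was relaxed in a solvent: each number there rests on single points at the gas-phase geometries and is set against the gas phase; energies are electronic, at B3LYP-D3(BJ)/def2-SVP, the barrier counted from the complex of the two partners; 0.5 kcal/mol or less counts as about the same. In the calculation, this step has a barrier of 13.0 kcal/mol in the gas phase. The conductor-like model raises the barrier by 0.8 kcal/mol in acetonitrile and raises it by 0.4 kcal/mol in toluene: the second counts as about the same as in the gas phase. SMD raises the barrier by 0.9 kcal/mol in acetonitrile and raises it by 0.6 kcal/mol in toluene. Which of the two continuum models is used, the conductor-like one or SMD, moves the barrier by no more than 0.5 kcal/mol for either solvent. Charges are IAO charges. The labelled atoms as drawn are carbon C6, nitrogen N4 and sulfur S3 of the chain and the alkene carbons C2 and C9; at them C6-C2 and S3-C9 form, C6-N4 drops to a double bond and C2-C9 drops to a single bond. Signs aside, the labelled atoms bear about as much charge at the transition state as at the reactant end of the path. Take 100 steps computed alike whose labelled atoms bear about as much charge, signs aside, at the transition state: acetonitrile in the conductor-like model lowers the barrier in 46 of them, leaves it about the same in 36 and raises it in 18; this step is among the 18 with the higher barrier; in SMD acetonitrile raises this step's barrier.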